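In `C[Se@:2](=[O:9])[CH2:1]/[CH:7]=[CH:3]/c1ccc(C(F)(F)F)cc1>>C[Se:2][O:9][C@H:3](c1ccc(C(F)(F)F)cc1)[CH:7]=[CH2:1]`, selenium Se2 on the left side carries a methyl group, the oxygen O9 on a drawn double bond, and the methylene carbon C1, and it is drawn as a stereocentre. As drawn, from left to right, this step is a [2,3]-sigmatropic rearrangement of an allylic sulfoxide or selenoxide (the Mislow-Evans type). The reactant is an allylic methyl selenoxide: C1 is joined to C7, a vinylic carbon with one hydrogen, and C7 is joined by an E double bond to C3, which holds one hydrogen and a phenyl ring. That ring bears a trifluoromethyl group para to C3. The product is an allylic selenenate ester, in which the methylselenyl unit is attached through oxygen: Se2 is bonded only to its methyl group and to O9, and O9 links Se2 to C3. On this side C3 is the stereocentre, with four different substituents: hydrogen, the aryl ring, O9 and C7. C7 and C1 make up a terminal vinyl group, with two hydrogens on C1. One new sigma bond appears on the product side: C3-O9 forms. One sigma bond is gone: C1-Se2 breaks. Among the bonds that remain, C3-C7 drops to a single bond, C7-C1 rises to a double bond, and Se2-O9 drops to a single bond. Se2, O9, C3, C7 and C1 are the reacting atoms, and at the transition state they form a ring of five atoms. The geometries come from B3LYP-D3(BJ)/def2-SVP and stay the same at both levels; reaction energies are differences between the reactant and the product, each at its lowest located minimum; electronic energies in the gas phase are used throughout. For this step the calculation gives a reaction energy of -12.5 kcal/mol at M06-2X/def2-TZVP and of -12.6 kcal/mol at ωB97M-V/def2-TZVP: the reaction energy shifts by -0.1 kcal/mol. For this class (139 counted steps), the shift has a median of +1.4 kcal/mol, eight of ten from 0.0 kcal/mol to +2.2 kcal/mol; this step, one of those counted, lies under that span. Given a further step of the class, its reaction energy at M06-2X/def2-TZVP plus 1.4 kcal/mol stands for the one at ωB97M-V/def2-TZVP, give or take 1.4 kcal/mol, that span's farthest reach from its median; that margin is on the change of level alone. Worked on this step, -12.5 kcal/mol plus 1.4 kcal/mol makes -11.1 kcal/mol; the calculation at ωB97M-V/def2-TZVP has -12.6 kcal/mol; the difference, 1.5 kcal/mol, is outside the margin.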